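On seeing the structures, the forecaster thought of a hydrogen shift along a cumulated chain. Let me take you through that reasoning, and then through what the calculation gives.

Look at the drawing yourself. The reactant is `C1O[C:6]1=[C:3]=[C:2]=[C:1]=[CH2:9]` and the product is `C1O[C@H:6]1[C:3]#[C:2][C:1]#[CH:9]`. Which bonds must change? C9-H9 breaks and C6-H9 forms. The reacting atoms H9, C9, C1, C2, C3 and C6 make a ring of six atoms at the transition state.

Now the forecast. The forecaster reasoned that a cumulated chain would be rigid and linear, so that H9 would sit at a great distance from C6 in the reactant. It reasoned that a cyclic transition state would demand bending of the chain and pyramidalisation at C6. The stretching of the bond from C9 to H9 was expected to cost energy on top of that. The forecaster concluded that the barrier should exceed that of a hydrogen migration in a flexible chain.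

What did it think of the driving force? The forecaster judged that the cumulene would be a high-energy arrangement, and it expected the change to a conjugated diyne to release a great deal of energy. The forecaster inferred that the transition state should therefore be early. H9 was expected to remain fairly close to C9, while the new bond to C6 was expected to be distinctly stretched against its final length.

Now to the calculation, geometry to begin with. In the reactant you find C9-H9 measuring 1.08 Å in the reactant as the data set optimised it, and the other side has C6-H9 measuring 1.09 Å in the product as the data set optimised it. The saddle point shows lengths of 1.39 Å for C9-H9 and 1.55 Å for C6-H9 at the transition state.

How far has each bond changed there? One convention is needed: by bond order is meant the Wiberg bond order in the IAO basis, by charge the IAO charge, at B3LYP-D3(BJ)/def2-SVP on the data set's geometries. On the breaking bond, C9-H9 stands at 46% of its change in bond order at the transition state. On the forming bond, C6-H9 stands at 40% of its change in bond order. For the pair, on average the two forming and breaking bonds stand at 43% of their change in bond order. The carbon chain can be read in the same picture: the calculation gives a bond order of 1.37 for C3-C6, a bond order of 2.20 for C2-C3 and a bond order of 1.57 for C1-C2. At the hydrogen-bearing terminus it gives a bond order of 2.21 for C9-C1.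

How high is the barrier? A word on conventions: barriers are counted from the reactant as the data set optimised it; unless something else is named they are given in enthalpy, in the gas phase, at ωB97X-D3/def2-TZVP. Bond orders, charges and any energy named at B3LYP-D3(BJ)/def2-SVP are ours, on the geometries of the data set of Grambow, Pattanaik and Green; the energies at ωB97X-D3/def2-TZVP are that set's own; it checked that the motion of the imaginary mode fits the bonds that change, and it reports no path followed down from the saddle point. The data set lists this step in the opposite direction: the side told here as the reactant is the one that it lists as the product, and the barrier told here is counted from the data set's own energies of the saddle point and of that side. For the step as told here the calculation gives a 72.4 kcal/mol barrier in enthalpy at ωB97X-D3/def2-TZVP in the gas phase (above the reactant as the data set optimised it). Between the two sides it gives a -10.5 kcal/mol reaction energy in enthalpy at ωB97X-D3/def2-TZVP in the gas phase (between the two sides as the data set optimised them). For the way back it gives an 82.9 kcal/mol reverse barrier in enthalpy at ωB97X-D3/def2-TZVP in the gas phase (above the product as the data set optimised it).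

Now you can go through the verdicts, item by item. On the barrier: the blind forecast of 48.0 kcal/mol for the barrier in enthalpy at ωB97X-D3/def2-TZVP in the gas phase (above the reactant as the data set optimised it) lies 24.4 kcal/mol under the calculated value. On the position of the transition state: the blind forecast that the transition state would be early does not hold: the transition state is central. On the breaking bond: the blind forecast of 1.30 Å for C9-H9 at the transition state is 0.09 Å shorter than the calculated value and counts as a hit. On the forming bond: the forecast of 1.45 Å for C6-H9 is 0.10 Å shorter than the calculated value and counts as a hit.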